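`c1cc(c([c:1]c1Nc1nc(N2C[C@@H]([C@@H](C2)N)N)nc(N2C[C@H](C[C@@H](N)C2)N)n1)OC[CH:8]=[CH2:9])NC(=O)c1ccc(Cl)cc1`

How much does it cost to join C1 to C8?

I write the step down: `c1cc(c([c:1]c1Nc1nc(N2C[C@@H]([C@@H](C2)N)N)nc(N2C[C@H](C[C@@H](N)C2)N)n1)OC[CH:8]=[CH2:9])NC(=O)c1ccc(Cl)cc1>>N(c1c2[c:1](c(Nc3nc(N4C[C@H](N)[C@H](N)C4)nc(n3)N3C[C@H](C[C@H](C3)N)N)cc1)[C@@H:8]([CH2:9])CO2)C(=O)c1ccc(cc1)Cl`

This is a five-membered ring closure by an aryl radical on an allyl group.

I read the reactant atom by atom. C1 is a ring carbon with an open valence, the radical site. One neighbour of C1 bears the amino link to the triazine ring. The other neighbour bears the oxygen. From that oxygen a methylene group runs to C8, and C8 is double-bonded to the terminal C9. In the product, C1 and C8 are bonded, and C9 is a methylene end carrying the unpaired electron.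

I count the changes. One bond forms: C8-C1. C9-C8 becomes single. Nothing breaks.

Two questions now. How close are C1 and C8 in the transition state? What has happened to the double bond there?

I begin with the reactant, which has C9-C8 of length 1.32 Å in the path's first minimum. The transition state shows C8-C1 measuring 2.34 Å in the transition structure and C9-C8 at 1.34 Å in the transition structure. The product has a C8-C1 distance of 1.52 Å at the path's end and C9-C8 at 1.48 Å in the path's last minimum.

I have the geometry, so I turn to the cost. For the energy, numbers mean gas-phase electronic energy, measured from the starting minimum. Both energies and geometries stem from OrbMol v2, a neural network potential.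

Joining C1 to C8 faces a 2.1 kcal/mol barrier. The barrier comes from a single initial conformer.

Where does the step finish? I write down a reaction energy that comes to -34.6 kcal/mol between the two end minima. The potential mimics ωB97M-V with def2-TZVPD.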